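The forecaster thought first of the six-membered ring in this step: `O=c1o[cH:1][cH:2][cH:9][cH:3]1.N#C/[CH:4]=[CH:5]/Cl>>N#C[C@H:4]1[C@@H:3]2C(=O)O[C@@H:1]([CH:2]=[CH:9]2)[C@@H:5]1Cl`. That ring would have to surrender some stabilisation on the way to the transition state, which should push the barrier up.

The step drawn here, read from left to right, is a Diels-Alder reaction of a 2-pyrone with an alkene.

Partner A is `O=c1[cH:3][cH:9][cH:2][cH:1]o1`, which bears C1, C2, C3 and C9, and partner B is `N#C/[CH:4]=[CH:5]/Cl`, which bears C4 and C5. C1 stands next to the ring oxygen, and C3 stands next to the carbonyl carbon. C4 bears the cyano group and C5 bears the chlorine. Two bonds form, C1-C5 and C3-C4, while C4-C5, C1-C2 and C3-C9 drop to single bonds and C9-C2 rises to a double bond.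

Which forming bond should be the shorter at the transition state? The forecaster reasoned that the ring oxygen would donate electron density into the diene and, mistakenly, that this would make C1 the more nucleophilic end, when such donation in fact makes the far end, C3, the more nucleophilic one. It reasoned that C5 would be the electrophilic site, since the cyano group should stabilise developing charge at C4. The chlorine was thought to be too mild to reverse this preference. The forecaster concluded that C1-C5 would be the shorter forming bond and that C3-C4 would lag.

How high should the barrier be? The forecaster judged that polar activation would pull the barrier down, while the lost ring stabilisation and a diene of only moderate electron richness would hold it up.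

What should the transition state look like? The forecaster expected a central one, with both bonds still beyond their final lengths and the diene only partly pyramidalized.

Now the calculation, and first its convention: unless the sentence names something else, read every energy as electronic energy with zero-point energy at ωB97M-V/def2-TZVP on geometries from B3LYP-D3(BJ)/def2-SVP in the gas phase and every barrier as measured from the separated molecules. It begins with the frontier orbitals of the separate molecules, with the HOMO of partner A at -6.7 eV at B3LYP-D3(BJ)/def2-SVP and the LUMO of partner B at -2.0 eV at B3LYP-D3(BJ)/def2-SVP. Across the pair, the gap from the HOMO of partner A to the LUMO of partner B at B3LYP-D3(BJ)/def2-SVP, 4.7 eV, is smaller than the gap from the HOMO of partner B to the LUMO of partner A at B3LYP-D3(BJ)/def2-SVP, 5.8 eV.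

The climb to the transition state comes out as a barrier of 24.4 kcal/mol at ωB97M-V/def2-TZVP//B3LYP-D3(BJ)/def2-SVP in the gas phase, in electronic energy with zero-point energy, above the separated molecules. The blind forecast of 24.0 kcal/mol for the barrier in electronic energy with zero-point energy above the separated molecules at ωB97M-V/def2-TZVP//B3LYP-D3(BJ)/def2-SVP in the gas phase turned out 0.4 kcal/mol too low, which counts as a hit. For the whole step the calculation has a -23.4 kcal/mol reaction energy at ωB97M-V/def2-TZVP//B3LYP-D3(BJ)/def2-SVP in the gas phase, in electronic energy with zero-point energy, between the separate, relaxed molecules of the two sides.

The next question is the geometry of the saddle point, which has a single imaginary frequency of 534i cm-1. On the side of the ring oxygen, the optimised structure has a C1-C5 distance of 2.11 Å at the transition state. The forecast of 2.15 Å for C1-C5 turned out 0.04 Å too long, which counts as a hit. On the side of the carbonyl carbon stands a C3-C4 distance of 2.26 Å. The forecast of 2.40 Å for C3-C4 turned out 0.14 Å too long, which counts as a hit. Side by side, C1-C5 at the transition state, 2.11 Å, is shorter than C3-C4, 2.26 Å. The path ends with a C3-C4 distance of 1.57 Å at the product end of the path and a C1-C5 distance of 1.54 Å. The motion across the saddle point divides as well: of the stretching of the two forming bonds in the imaginary mode, C1-C5 makes up 63%.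

That leaves the look of the transition state. Charges are IAO charges and bond orders are Wiberg bond orders in the IAO basis, at B3LYP-D3(BJ)/def2-SVP. The two new bonds appear with C1-C5 with a bond order of 0.44 at the transition state and C3-C4 with a bond order of 0.35. The bonds around them show C4-C5 with a bond order of 1.36, C9-C2 with a bond order of 1.51 and C3-C9 with a bond order of 1.34. Measured against the two ends of the path, C1-C5 stands at 45% of its change in bond order, and C3-C4 stands at 38% of its change in bond order. On average the two forming bonds stand at 41% of their change in bond order, with a synchronicity of 0.91 at the transition state. Along the path the bonds change in one stage. The blind forecast that the transition state would be central holds: the transition state is central.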